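A: Read the bonds off `C[C:6](=[O:4])[C-:7](C)[N+:1]#[C:5]c1ccccc1Cl>>C[c:6]1[o:4][c:5](-c2ccccc2Cl)[n:1][c:7]1C`: C5-O4 forms and no bond breaks. C6-O4 drops to a single bond, and C7-C6 rises to a double bond. C5-N1, drawn triple on the left, ends up as a double bond inside the new ring.

B: What does that ring contain?

A: Five atoms as drawn: O4, C5, N1, C7 and C6. The chlorophenyl group stays on C5, and C6 and C7 each carry a methyl group.

A: As drawn, from left to right, this step is a ring closure of a C-acyl nitrile ylide to an oxazole.

B: That leaves the open questions. How high is the saddle point above the reactant? Is that height one number, or does it move with the kind of energy, the level and the medium?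

A: Those questions need a convention. What follows is electronic energy at ωB97M-V/def2-TZVP on geometries from B3LYP-D3(BJ)/def2-SVP in the gas phase, with each barrier counted from the reactant at its lowest located minimum, wherever nothing else is named. The calculation gives a 1.3 kcal/mol barrier above the reactant at its lowest located minimum, in electronic energy at ωB97M-V/def2-TZVP//B3LYP-D3(BJ)/def2-SVP in the gas phase.

B: What does zero-point energy do to it?

A: With zero-point energy the step has a 1.0 kcal/mol barrier above the reactant at its lowest located minimum, in electronic energy with zero-point energy at ωB97M-V/def2-TZVP//B3LYP-D3(BJ)/def2-SVP in the gas phase.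

B: Enthalpy next?

A: In enthalpy the step has a 0.6 kcal/mol barrier above the reactant at its lowest located minimum, in enthalpy at ωB97M-V/def2-TZVP//B3LYP-D3(BJ)/def2-SVP in the gas phase.

B: And free energy?

A: In free energy the step has a 1.9 kcal/mol barrier above the reactant at its lowest located minimum, in free energy (harmonic, 1 atm) at ωB97M-V/def2-TZVP//B3LYP-D3(BJ)/def2-SVP in the gas phase.

B: What is done with the low modes?

A: In the treatment after Grimme, each vibration's entropy lies between that of a harmonic oscillator and that of a free rotor, and the softer the vibration, the closer to the rotor, while zero-point energy and enthalpy stay harmonic. Treated that way, the step has a 1.6 kcal/mol barrier above the reactant at its lowest located minimum, in free energy (low modes after Grimme, 1 atm) at ωB97M-V/def2-TZVP//B3LYP-D3(BJ)/def2-SVP in the gas phase.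

B: And the standard state?

A: Harmonic free energy at the other standard state gives a 1.9 kcal/mol barrier above the reactant at its lowest located minimum, in free energy (harmonic, 1 M) at ωB97M-V/def2-TZVP//B3LYP-D3(BJ)/def2-SVP in the gas phase. With low modes after Grimme, that state gives a 1.6 kcal/mol barrier above the reactant at its lowest located minimum, in free energy (low modes after Grimme, 1 M) at ωB97M-V/def2-TZVP//B3LYP-D3(BJ)/def2-SVP in the gas phase.

B: Now keep the geometries and swap the level. What does each level give?

A: The barrier in electronic energy above the reactant at its lowest located minimum in the gas phase, always with the saddle point and the minima on both sides as optimised at B3LYP-D3(BJ)/def2-SVP, comes to 2.1 kcal/mol at B3LYP-D3(BJ)/def2-SVP, 1.9 kcal/mol at M06-2X/6-31G(d), 2.5 kcal/mol at M06-2X/def2-TZVP, 2.3 kcal/mol at ωB97X-D/def2-TZVP and 1.3 kcal/mol at ωB97M-V/def2-TZVP.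

B: And each against the level of the geometries?

A: Set against B3LYP-D3(BJ)/def2-SVP, M06-2X/6-31G(d)//B3LYP-D3(BJ)/def2-SVP moves the barrier, counted from the reactant at its lowest located minimum, by 0.2 kcal/mol: the two values count as about the same; both barriers are in electronic energy in the gas phase. Set against B3LYP-D3(BJ)/def2-SVP, M06-2X/def2-TZVP//B3LYP-D3(BJ)/def2-SVP moves the barrier, counted from the reactant at its lowest located minimum, by 0.4 kcal/mol: the two values count as about the same; both barriers are in electronic energy in the gas phase. Set against B3LYP-D3(BJ)/def2-SVP, ωB97X-D/def2-TZVP//B3LYP-D3(BJ)/def2-SVP moves the barrier, counted from the reactant at its lowest located minimum, by 0.2 kcal/mol: the two values count as about the same; both barriers are in electronic energy in the gas phase.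

B: Does a continuum solvent move the barrier?

A: The barrier, counted from the reactant at its lowest located minimum, rises by 1.3 kcal/mol on the way from the gas phase into the SMD (solvation model based on density) continuum model of toluene, at B3LYP-D3(BJ)/def2-SVP, in electronic energy. The barrier, counted from the reactant at its lowest located minimum, rises by 2.0 kcal/mol on the way from the gas phase into a conductor-like polarizable continuum model of acetonitrile, at B3LYP-D3(BJ)/def2-SVP, in electronic energy. The barrier, counted from the reactant at its lowest located minimum, rises by 2.1 kcal/mol on the way from the gas phase into the SMD (solvation model based on density) continuum model of acetonitrile, at B3LYP-D3(BJ)/def2-SVP, in electronic energy.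

B: Where does the step lead?

A: The step has a reaction energy of -48.8 kcal/mol between the minima at the two ends of the path, in electronic energy at ωB97M-V/def2-TZVP//B3LYP-D3(BJ)/def2-SVP in the gas phase. It also has a reaction energy of -40.1 kcal/mol between the minima at the two ends of the path, in electronic energy at B3LYP-D3(BJ)/def2-SVP in the gas phase.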